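`[N-:9]=[N+:1]=[O:6].C/[CH:7]=[CH:2]\CC#N>>C[C@H:7]1[O:6][N:1]=[N:9][C@H:2]1CC#N`

`[N-:9]=[N+:1]=[O:6].C/[CH:7]=[CH:2]\[N+](=O)[O-]>>C[C@H:7]1[O:6][N:1]=[N:9][C@H:2]1[N+](=O)[O-]`

Taken from left to right as drawn, each of the two reactions is a 1,3-dipolar cycloaddition of nitrous oxide to an alkene.

The single change between the two structures is the group on C2: a cyanomethyl group in the cyanomethyl member, a nitro group in the nitro member. On the left-hand side of each reaction stand two separate molecules: nitrous oxide, the chain N9, N1, O6 with a positive formal charge on N1 and a negative one on N9, and an alkene with the double bond C7-C2. On the right-hand side stands one molecule, a five-membered ring of O6, N1, N9, C2 and C7. In both reactions, O6-C7 and N9-C2 are new bonds on the right-hand side. C7-C2 drops to a single bond, and O6-N1 drops to a single bond. The formal charges on N1 and N9 are gone. On both sides, the changed group stands directly on C2, one of the atoms whose bonds change: through its methylene carbon, which bears the cyano group, in the cyanomethyl member, and through its nitrogen in the nitro member.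

Either member's reaction energy is a difference between the separate, relaxed molecules of the two sides: right-hand side less left-hand side; only the medium changes; the reaction energies stay electronic and at B3LYP-D3(BJ)/def2-SVP; the structures of reactants and products were optimised once, in the gas phase, and both media use them; a difference of 1.0 kcal/mol or less is too close to call; above that, the lower reaction energy is the more negative or less positive one.

The reaction energies in the gas phase are -8.6 kcal/mol (the cyanomethyl member) and -3.6 kcal/mol (the nitro member): the cyanomethyl member is lower in reaction energy by 5.0 kcal/mol.

The cyanomethyl member has a reaction energy of -9.6 kcal/mol in a conductor-like polarizable continuum model of toluene, the nitro member one of -4.2 kcal/mol; the cyanomethyl member's reaction energy is the lower of the two, by 5.4 kcal/mol.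

The difference, the nitro member's reaction energy less the cyanomethyl member's, is what a formal exchange would cost or give: the nitro member's reaction forwards together with the cyanomethyl member's backwards.

The shifts from the gas phase to the conductor-like model of toluene are -1.0 kcal/mol (the cyanomethyl member) and -0.6 kcal/mol (the nitro member); with its sign, the difference is +5.0 kcal/mol before and +5.4 kcal/mol after the change, 0.4 kcal/mol apart.

The count for this class covers 242 pairs built from 211 reactions: by size, reaction energies shift by 1.0 kcal/mol in the median and differences change by 0.3 kcal/mol; eight in ten differences change by no more than 0.6 kcal/mol; a lower member can be named in the gas phase in 177 pairs: in the conductor-like model of toluene the same member is lower in 166, the other in none, and the call is too close in 11; this pair was itself counted for the class.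

If a further pair from the class is to be judged, the difference in the gas phase serves as the estimate in the conductor-like model of toluene, to within 0.6 kcal/mol eight times out of ten; the ranking is kept in 166 of 177 ranked pairs; one reaction energy alone shifts by 1.0 kcal/mol in the median, at least double the 0.3 kcal/mol of a difference; agreement between the two settings is counted; the accuracy of the continuum model is a separate matter.

The rule, applied to this pair, misses by 0.4 kcal/mol, within the 0.6 kcal/mol allowed; and the cyanomethyl member keeps the lower reaction energy from the gas phase to the conductor-like model of toluene.

How often such an estimate holds was counted on some computed cases of the class; for further cases it may hold less often.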